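`n1c(O[C@@H]2[CH2:6][N:4]([C:7]([CH2:5][CH3:2])=[O:3])[CH2:1]C2)c2c(sc(-c3cnc(c(F)c3)OC)c2)nc1`
`C1C[CH2:11][N:13]([C@@H:10]([c:14]2onc(-c3cc(F)ccc3)n2)C1)[C:9]([c:8]1cccs1)=[O:12]`

Look first at C7-N4 in `n1c(O[C@@H]2[CH2:6][N:4]([C:7]([CH2:5][CH3:2])=[O:3])[CH2:1]C2)c2c(sc(-c3cnc(c(F)c3)OC)c2)nc1`, molecule A, and at C9-N13 in `C1C[CH2:11][N:13]([C@@H:10]([c:14]2onc(-c3cc(F)ccc3)n2)C1)[C:9]([c:8]1cccs1)=[O:12]`, molecule B, for those are the axes your question is about. Each shows a turn about the bond from carbon to nitrogen in a tertiary amide. At both axes the drawing gives the same core: a carbonyl carbon, C7 with O3 or C9 with O12, joined to a nitrogen that sits inside a saturated ring. The neural network potential OrbMol v2 gave structures and energies. What differs is everything attached to that core. In molecule A, N4 belongs to a pyrrolidine ring, its neighbours C1 and C6 are both ring methylene carbons, and C7 bears an ethyl group through C5. In molecule B, N13 belongs to a piperidine ring, C11 is a ring methylene carbon, C10 is a ring carbon bearing an oxadiazole ring through C14, and C9 bears a thiophene ring through C8.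

Take molecule A first, and follow the oxygen as the carbonyl group swings round. The side of O3 of molecule A is held by C1 at the start and by C6 at the end. The torsion O3-C7-N4-C1 of molecule A is about -5° at the start, 58° in the transition structure and about 175° at the end, and the dihedral angle O3-C7-N4-C6 of molecule A goes from about -170° at the start to -58° in the transition structure and to about 5° at the end. Now watch the nitrogen and its bond to the carbonyl carbon. At the start C7-N4 of molecule A is 1.36 Å, at the saddle point 1.45 Å, at the end 1.36 Å, and the angle sum at N4 of molecule A moves from 359° through about 330° at the saddle point to 359°. At the transition state C1 and C6 of molecule A straddle the carbonyl plane and lean toward O3. The carbonyl group and the ethyl group take part as well. At the start C7-O3 of molecule A is 1.22 Å, at the transition state 1.20 Å, at the end 1.22 Å, and at the saddle point C7-C5 of molecule A comes to 1.50 Å; it is 1.51 Å at the start and 1.51 Å at the end. C5-C7 of molecule A turns as well on the way: at the saddle point the torsion C2-C5-C7-O3 of molecule A comes to 0°; it is about 85° at the start and about -85° at the end.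

Now for the cost of that path. Numbers mean gas-phase electronic energy, measured from the starting minimum. The path crosses a saddle point 18.0 kcal/mol above the start for molecule A. One starting conformer of each molecule was followed. The end minus the start of molecule A comes to 0.9 kcal/mol, and the two count as level. The potential approximates ωB97M-V/def2-TZVPD.

Turn now to molecule B, where the swing carries the thiophene ring past a ring carbon that holds the oxadiazole ring. At the start C10 of molecule B stands on the side of O12, and at the end C11 does. At the transition state C9-N13 of molecule B comes to 1.44 Å; it is 1.37 Å at the start and 1.38 Å at the end. A turn about C9-C8 of molecule B comes with the motion, and a turn about C10-C14 of molecule B comes with the motion. The path here makes a climb of 11.3 kcal/mol to the saddle point for molecule B. Counted from the start, the final form of molecule B is 2.2 kcal/mol higher.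

Set the two paths side by side. The barrier of molecule A is 6.7 kcal/mol higher than that of molecule B. Keep the drawings beside that comparison: the ethyl group and the thiophene ring on the carbonyl carbon, and the pyrrolidine and piperidine rings at the nitrogen, all travel with the axis. The molecules differ in more than the groups beside the axis. Treat each value as belonging to the path traced here. Each molecule has a single computed saddle point here, and more may exist.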